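Here is the step on the board: `Fc1ccccc1[C:8]([CH:4]=[C:10]=[O:1])=[O:6].C[CH:5]=[O:3]>>C[C@H:5]1[O:6][C:8](c2ccccc2F)=[CH:4][C:10](=[O:1])[O:3]1`. Look at what sits around the reacting atoms. C10 carries O1 and is joined to C4, C8 bears O6 and the fluorophenyl ring, and C5 of the aldehyde bears a methyl group and O3. The step drawn here, read from left to right, is a [4+2] cycloaddition of an alpha-oxoketene with a carbonyl compound to a 1,3-dioxin-4-one. Which bonds change? O6-C5 forms, and C10-O3 forms. C8-C4 rises to a double bond, while O6-C8, C4-C10 and C5-O3 each drop to a single bond. The product `C[C@@H]1OC(=O)C=C(c2ccccc2F)O1` is a six-membered ring holding two oxygens.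

How high should the climb be? The forecaster reasoned that O1 and the conjugated ketone would pull electron density from C10. It reasoned that O3 would add readily at that carbon. And what about the energy of the whole step? The forecaster argued that two sigma bonds would replace two pi bonds, one of them the weak ketene pi bond. It judged that ring formation and lost conjugation would take back part of that gain.

Now you can turn to the saddle point itself. Unless something else is named, an energy here is an electronic energy at ωB97M-V/def2-TZVP on geometries from B3LYP-D3(BJ)/def2-SVP in the gas phase, and a barrier is counted from the separated molecules. On that footing the calculation finds a 3.5 kcal/mol barrier in electronic energy above the separated molecules at ωB97M-V/def2-TZVP//B3LYP-D3(BJ)/def2-SVP in the gas phase. The blind forecast of 11.0 kcal/mol for the barrier in electronic energy above the separated molecules at ωB97M-V/def2-TZVP//B3LYP-D3(BJ)/def2-SVP in the gas phase came out 7.5 kcal/mol too high.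

What does that bare figure leave out? Every vibration keeps a residual energy even in its lowest state, and that residual is the zero-point energy. With it included, you get a 5.3 kcal/mol barrier in electronic energy with zero-point energy above the separated molecules at ωB97M-V/def2-TZVP//B3LYP-D3(BJ)/def2-SVP in the gas phase. Enthalpy comes next, and there you read a 4.7 kcal/mol barrier in enthalpy above the separated molecules at ωB97M-V/def2-TZVP//B3LYP-D3(BJ)/def2-SVP in the gas phase.

And free energy? The harmonic treatment yields a 17.7 kcal/mol barrier in free energy (harmonic, 1 atm) above the separated molecules at ωB97M-V/def2-TZVP//B3LYP-D3(BJ)/def2-SVP in the gas phase. Going from electronic energy to free energy (harmonic, 1 atm) at B3LYP-D3(BJ)/def2-SVP in the gas phase raises the barrier, counted from the separated molecules, by 14.2 kcal/mol. Treat the low modes after Grimme, and you have an 18.2 kcal/mol barrier in free energy (low modes after Grimme, 1 atm) above the separated molecules at ωB97M-V/def2-TZVP//B3LYP-D3(BJ)/def2-SVP in the gas phase. What about the standard state? Go back to the harmonic modes and switch it, and you arrive at a 15.8 kcal/mol barrier in free energy (harmonic, 1 M) above the separated molecules at ωB97M-V/def2-TZVP//B3LYP-D3(BJ)/def2-SVP in the gas phase. Apply the low-mode treatment on that same standard state, and you reach a 16.3 kcal/mol barrier in free energy (low modes after Grimme, 1 M) above the separated molecules at ωB97M-V/def2-TZVP//B3LYP-D3(BJ)/def2-SVP in the gas phase.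

Where does the step lead? In the calculation it has a reaction energy of -32.2 kcal/mol in electronic energy between the separate, relaxed molecules of the two sides at ωB97M-V/def2-TZVP//B3LYP-D3(BJ)/def2-SVP in the gas phase. On the energy of the whole step, the blind forecast of -22.0 kcal/mol for the reaction energy in electronic energy between the separate, relaxed molecules of the two sides at ωB97M-V/def2-TZVP//B3LYP-D3(BJ)/def2-SVP in the gas phase came out 10.2 kcal/mol too high. The path has a reaction energy of -26.7 kcal/mol in electronic energy between the minima at the two ends of the path at ωB97M-V/def2-TZVP//B3LYP-D3(BJ)/def2-SVP in the gas phase. It also shows a reaction energy of -26.3 kcal/mol in electronic energy between the minima at the two ends of the path at B3LYP-D3(BJ)/def2-SVP in the gas phase.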